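`CC[N-:1]/[N+:8](C)=[N:6]/C.C[CH:2]=[CH2:5]`

The bonds to be made are N6-C5 and N1-C2, in the step `CC[N-:1]/[N+:8](C)=[N:6]/C.C[CH:2]=[CH2:5]>>CC[N:1]1[N:8](C)[N:6](C)[CH2:5][C@@H:2]1C`. Nothing is drawn as broken outright. N6-N8 drops to a single bond, and C5-C2 drops to a single bond. The step drawn here, read from left to right, is a 1,3-dipolar cycloaddition of an azimine to an alkene. In the azimine `CC[N-:1]/[N+:8](C)=[N:6]/C` the negative charge is drawn on N1, which carries the ethyl group, and the positive charge on N8, which carries a methyl group; N6 carries a methyl group of its own. In the alkene `[CH2:5]=[CH:2]C`, C2 carries the methyl group and C5 is the methylene end. N6 thus joins the methylene end, and N1 joins the carbon bearing the methyl group. The saddle point is the endo one, and the reacting atoms form a ring of five atoms there.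

How high is the barrier to this closure, and how much does the quoted value depend on the level and the medium? The comparison concerns one saddle point and its fixed geometries; each number below describes that structure.

As the reference convention, unless something else is named, barriers are counted from the separated molecules and given in electronic energy, in the gas phase, at ωB97M-V/def2-TZVP//B3LYP-D3(BJ)/def2-SVP. For this step the calculation gives a 20.0 kcal/mol barrier at ωB97M-V/def2-TZVP//B3LYP-D3(BJ)/def2-SVP in the gas phase, in electronic energy, above the separated molecules.

Now the levels side by side: the barrier in electronic energy above the separated molecules in the gas phase, always with the saddle point and the minima on both sides as optimised at B3LYP-D3(BJ)/def2-SVP, comes to 15.1 kcal/mol at B3LYP-D3(BJ)/def2-SVP, 18.0 kcal/mol at PBE0-D3(BJ)/def2-TZVP, 17.6 kcal/mol at ωB97X-D/def2-SVP, 21.9 kcal/mol at ωB97X-D/def2-TZVP and 20.0 kcal/mol at ωB97M-V/def2-TZVP. Set against the level that supplied the geometries, going from B3LYP-D3(BJ)/def2-SVP to PBE0-D3(BJ)/def2-TZVP//B3LYP-D3(BJ)/def2-SVP, in electronic energy in the gas phase, raises the barrier, counted from the separated molecules, by 2.9 kcal/mol. Turning to a second functional, going from B3LYP-D3(BJ)/def2-SVP to ωB97X-D/def2-SVP//B3LYP-D3(BJ)/def2-SVP, in electronic energy in the gas phase, raises the barrier, counted from the separated molecules, by 2.5 kcal/mol. A further comparison stays with that functional: going from B3LYP-D3(BJ)/def2-SVP to ωB97X-D/def2-TZVP//B3LYP-D3(BJ)/def2-SVP, in electronic energy in the gas phase, raises the barrier, counted from the separated molecules, by 6.8 kcal/mol.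

Solvent comes last, with two continuum models for each of two solvents. In the calculation, going from the gas phase to a conductor-like polarizable continuum model of acetonitrile at B3LYP-D3(BJ)/def2-SVP, in electronic energy, raises the barrier, counted from the separated molecules, by 2.9 kcal/mol. With the other model of that solvent, going from the gas phase to the SMD (solvation model based on density) continuum model of acetonitrile at B3LYP-D3(BJ)/def2-SVP, in electronic energy, raises the barrier, counted from the separated molecules, by 2.2 kcal/mol. For the second solvent, going from the gas phase to a conductor-like polarizable continuum model of toluene at B3LYP-D3(BJ)/def2-SVP, in electronic energy, raises the barrier, counted from the separated molecules, by 1.6 kcal/mol. With the other model once again, going from the gas phase to the SMD (solvation model based on density) continuum model of toluene at B3LYP-D3(BJ)/def2-SVP, in electronic energy, moves the barrier, counted from the separated molecules, by 0.8 kcal/mol: the two values count as about the same.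

Where does the step lead? The path ends at the ring `CC[N:1]1[C@@H:2](C)[CH2:5][N:6](C)[N:8]1C`, with N1, N8, N6, C5 and C2 as its five atoms. The step has a -24.2 kcal/mol reaction energy at B3LYP-D3(BJ)/def2-SVP in the gas phase, in electronic energy, between the minima at the two ends of the path. The closure shows a -29.6 kcal/mol reaction energy at ωB97M-V/def2-TZVP//B3LYP-D3(BJ)/def2-SVP in the gas phase, in electronic energy, between the minima at the two ends of the path.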